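In `C[SiH:9](C)[C@H:7]1[CH:1]=[CH:5][CH:2]=[C:3]1c1ccc(Cl)cc1>>C[SiH:9](C)[C@@:3]1(c2ccc(Cl)cc2)[CH:7]=[CH:1][CH:5]=[CH:2]1` the bond to be made is Si9-C3 and the bond to be broken is Si9-C7. As drawn, from left to right, this step is a [1,5]-sigmatropic shift of a silyl group around a cyclopentadiene ring.

What is the reactant? It is one molecule, a cyclopentadiene whose five ring carbons run C7, C1, C5, C2, C3 and back to C7. C7 is the one saturated ring atom: it bears a hydrogen and the dimethylsilyl group, and its ring neighbours are C1 and C3. The two double bonds of the ring lie between C1 and C5 and between C2 and C3.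

What stands on the reacting atoms? Si9 bears two methyl groups and one hydrogen besides its bond to C7. C3 is a doubly bonded ring carbon with no hydrogen, and its substituent is the para-chlorophenyl group. C1, C5 and C2 each bear one hydrogen. C7 and C3 are directly bonded, so the silicon's new place is on the neighbouring ring atom.

Which ring bonds change in the same step? C7-C1 rises to a double bond, and C2-C5 rises to a double bond. C3-C2 drops to a single bond, and C5-C1 drops to a single bond.

What is new in the product? In `C[SiH:9](C)[C:3]1(c2ccc(Cl)cc2)[CH:7]=[CH:1][CH:5]=[CH:2]1` the saturated ring atom is C3, which bears both the dimethylsilyl group and the para-chlorophenyl group, while C7 is a doubly bonded ring carbon that keeps its hydrogen.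

Gas phase, electronic energies, barriers from the reactant at its lowest located minimum; the geometries come from B3LYP-D3(BJ)/def2-SVP. Between B3LYP/def2-SVP and B3LYP-D3(BJ)/def2-SVP this step's barrier moves by -0.2 kcal/mol: from 17.1 kcal/mol to 16.9 kcal/mol. Of its class 212 steps are computed alike: for them that move has a median of -0.4 kcal/mol, and eight of ten lie between -1.1 kcal/mol and +0.4 kcal/mol: this step lies inside that span. Between B3LYP/def2-SVP and B3LYP-D3(BJ)/def2-SVP the class's median move is small, -0.4 kcal/mol: on a next step of this class computed alike it is the allowance that counts: 0.8 kcal/mol around the barrier at B3LYP/def2-SVP with the median added, as in eight of ten or more of these steps. This step's own sum, 16.7 kcal/mol, misses its barrier at B3LYP-D3(BJ)/def2-SVP by 0.2 kcal/mol: within the allowance.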